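`O=C[NH:3][C:8](=O)[CH3:7]`

What does this imide have to do to lose methane, and what does its barrier look like when two kinds of calculation are set side by side?

Start with the bonds: C7-H3 has to form, and both N3-H3 and C7-C8 have to break. Here is the reaction as drawn: `O=C[NH:3][C:8](=O)[CH3:7]>>[CH4:7].O=C[N:3]=[C:8]=O`. One molecule goes in and two come out, with no other reagent drawn.

The steps of its class are taken from two public data sets and computed anew: those in which the same pattern of bonds between the same elements forms, breaks and changes in order.

Now look closely at the reactant, `[CH3:7][C:8](=O)[NH:3]C=O`. Its one nitrogen, N3, carries one hydrogen, H3, and two carbonyl carbons. One of these is the formyl carbon, which bears an oxygen and a hydrogen of its own. The other is C8, the acetyl carbon, doubly bonded to its oxygen and singly bonded to the methyl carbon C7. N3 and C7 are joined only through C8, and C7 carries three hydrogens of its own. The formyl group is bonded to N3 throughout the step, and its own bonds stay as drawn.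

H3 has to leave N3 and end up on C7, while C7 parts from C8. At the saddle point the reacting atoms form a ring of four atoms: N3, H3, C7 and C8.

The products are methane, `[CH4:7]`, and formyl isocyanate, `O=[C:8]=[N:3]C=O`. C7 now bears the former H3 as its fourth hydrogen. C8-N3 rises to a double bond, and C8 now bears two double bonds, one to N3 and one to its oxygen. N3 bears no hydrogen now, only the formyl group and C8.

Counted from the minimum at the reactant end of the path: electronic energies, gas phase, geometries from B3LYP-D3(BJ)/def2-SVP throughout.

+0.1 kcal/mol: by so much this step's barrier moves from B3LYP/def2-SVP, 87.1 kcal/mol, to B3LYP-D3(BJ)/def2-SVP, 87.2 kcal/mol.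

Of its class 175 steps are computed alike: for them that move has a median of 0.0 kcal/mol, and eight of ten lie between -0.5 kcal/mol and +0.6 kcal/mol: this step lies inside that span.

Between B3LYP/def2-SVP and B3LYP-D3(BJ)/def2-SVP the class's median move is small, 0.0 kcal/mol: on a next step of this class computed alike it is the allowance that counts: 0.6 kcal/mol around the barrier at B3LYP/def2-SVP with the median added, as in eight of ten or more of these steps.

For this step the sum is 87.1 kcal/mol and the barrier at B3LYP-D3(BJ)/def2-SVP 87.2 kcal/mol: 0.1 kcal/mol apart, within the allowance; with nothing added the two barriers lie 0.1 kcal/mol apart; this step is one of the 175 steps counted.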